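The bonds to be made and broken are named by the atom labels of the reaction `[C-:4]#[O+:3].[H]/N=C\[C:9](=O)[N:8](N)O>>[H]/N=C\[C:9](=O)[C:4](=[O:3])[N:8](N)O`. In this step a carbon-carbon bond forms, a carbon-nitrogen bond forms, a carbon-nitrogen bond breaks and a carbon-oxygen triple bond becomes a double bond; the steps of its class, steps that start from two molecules, taken from a public data set and computed anew, all share this pattern of bonds between the same elements. The sorting looks at the changing bonds and at which of them share an atom, at nothing beyond in the molecules; the members hold up to 10 non-hydrogen atoms. C9-C4 and N8-C4 are the new bonds, and N8-C9 is the bond that breaks. One reactant is carbon monoxide, `[C-:4]#[O+:3]`: C4 carries the formal negative charge, O3 carries the formal positive charge, and a triple bond joins the two atoms. The other reactant, `[H]/N=C\[C:9](=O)[N:8](N)O`, is an open chain in which C9 is a carbonyl carbon. Besides its oxygen and N8, C9 bears a carbon that carries one hydrogen and is doubly bonded to an imine nitrogen, which also carries one hydrogen. Besides C9, N8 bears an amino group and a hydroxy group. At the saddle point, three of the four labelled atoms, C9, C4 and N8, form a ring, and O3 lies outside it. In the product, C4 is a neutral carbonyl carbon, double-bonded to O3 and single-bonded to both C9 and N8, and the carbonyl groups at C9 and C4 stand side by side in the chain. Both barriers are electronic energies in the gas phase, counted from the separated molecules, on geometries from B3LYP-D3(BJ)/def2-SVP. From M06-2X/def2-TZVP to ωB97M-V/def2-TZVP this step's barrier goes from 55.9 kcal/mol to 55.5 kcal/mol: by -0.4 kcal/mol. Of its class 68 steps are computed alike: for them that move has a median of +0.5 kcal/mol, and eight of ten lie between -0.4 kcal/mol and +1.3 kcal/mol: this step lies at the lower edge of that span. The class's median move is small, +0.5 kcal/mol, so it is the allowance that counts; take the barrier at M06-2X/def2-TZVP of a next step computed alike and add the median of its class; the barrier at ωB97M-V/def2-TZVP should lie within 0.9 kcal/mol of that: the sum lay that near in eight of ten or more of the steps counted. Taken as it is, this step's barrier at M06-2X/def2-TZVP misses the one at ωB97M-V/def2-TZVP by 0.4 kcal/mol; the class's median added gives a sum of 56.4 kcal/mol, 0.9 kcal/mol away: within the allowance; here the barrier at M06-2X/def2-TZVP taken as it is lies nearer than the sum. This step belongs to the 68 steps counted.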